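The forecaster could see the two drawn reactants, the drawn product, the bonds that change and the shape asked for at the saddle point; it saw no energy, no length and no bond order from the calculation. The whole step is `Br[c:8]1o[cH:1][cH:2][cH:6]1.O=C[CH:9]=[CH2:5]>>O=C[C@@H:9]1[C@@H:1]2O[C@@:8](Br)([CH:6]=[CH:2]2)[CH2:5]1`. To fix the names, partner A is `Br[c:8]1[cH:6][cH:2][cH:1]o1`, which bears C1, C2, C6 and C8, and partner B is `[CH2:5]=[CH:9]C=O`, which bears C5 and C9. The drawn structures tell what has to happen. Partner A is a ring of five atoms, four carbons and one oxygen, with bromine on C8. Partner B is a chain in which the aldehyde group sits on C9 and C5 is the methylene end. C8-C5 forms and C1-C9 forms, and the ring oxygen, which is joined to both C8 and C1, becomes the bridge of a bicyclic product. Within partner A, C6-C2 rises to a double bond, while C8-C6 drops to a single bond and C2-C1 drops to a single bond. In partner B, C5-C9 drops to a single bond. The reacting atoms make up a ring of six atoms at the transition state, which is exo, with the aldehyde carbonyl group s-cis to the C5-C9 double bond.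

From these structures the forecaster reasoned toward a barrier. It reasoned that the aldehyde group should bring down the empty orbital of partner B, and that the ring oxygen should let partner A give electrons. The forecaster thought that bromine on C8 would damp partner A a little. It also argued that the exo path would forgo a stabilisation of the aldehyde group, and that partner A would have to give up the special stability of its ring. The barrier was therefore expected to be on the high side for a cycloaddition.

The lengths came next. The forecaster judged that C5 should be the more reactive end of partner B, so that C8-C5 would normally be the more advanced contact. It expected bromine on C8 to push that contact back. The forecaster pictured C1 as an open terminus that would pair readily with C9. The two effects were expected to cancel for the greater part, which should leave C8-C5 somewhat the shorter of the two contacts. For the position of the saddle point, the forecaster assumed a nearly thermoneutral reaction, and it concluded that the transition state would be central.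

The geometry is the place to begin with the calculation. The optimised saddle point has C8-C5 at 1.96 Å at the transition state. On this contact, the forecast of 2.15 Å for C8-C5 is 0.19 Å longer than the calculated value. The other new bond appears with C1-C9 at 2.39 Å. The forecast of 2.30 Å for C1-C9 is 0.09 Å shorter than the calculated value and counts as a hit.

How far the bonds have come is a matter of bond orders; bond orders are Wiberg bond orders in the IAO basis and charges are IAO charges, at B3LYP-D3(BJ)/def2-SVP. By that count, C8-C5 has made 54% of its change in bond order at the transition state, and C1-C9 has made 30% of its change in bond order. The motion across the saddle point belongs to a single imaginary frequency of 506i cm-1, and in it C8-C5 makes up 77% of the stretching of the two forming bonds in the imaginary mode. On average the two forming bonds stand at 42% of their change in bond order at the transition state. As to where the saddle point lies between the two sides, the blind forecast that the transition state would be central holds: the transition state is central.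

The flow of electrons can be read from the two molecules as wholes: partner A has given up 0.16 e of charge at the transition state. The frontier orbitals give the matching direction, because the gap from the HOMO of partner A to the LUMO of partner B at B3LYP-D3(BJ)/def2-SVP, 4.2 eV, is smaller than the gap from the HOMO of partner B to the LUMO of partner A at B3LYP-D3(BJ)/def2-SVP, 7.0 eV.

Energies remain, and a convention is needed for them: energies are given in free energy (low modes after Grimme, 1 atm) at M06-2X/def2-TZVP//B3LYP-D3(BJ)/def2-SVP in the gas phase, unless something else is named, and a barrier is counted from the separated molecules. The cost of reshaping the two molecules is split unevenly, since the electronic distortion energy of partner B at B3LYP-D3(BJ)/def2-SVP in the gas phase, 12.1 kcal/mol, is smaller than that of partner A, 20.5 kcal/mol. Against this cost stands an electronic interaction energy of -17.5 kcal/mol between the two distorted partners at the transition state at B3LYP-D3(BJ)/def2-SVP in the gas phase. The balance between the two sides of the reaction is a reaction energy in free energy (low modes after Grimme, 1 atm) between the separate, relaxed molecules of the two sides at M06-2X/def2-TZVP//B3LYP-D3(BJ)/def2-SVP in the gas phase that comes to 5.1 kcal/mol. The height of the saddle point itself is a barrier in free energy (low modes after Grimme, 1 atm) above the separated molecules at M06-2X/def2-TZVP//B3LYP-D3(BJ)/def2-SVP in the gas phase that comes to 34.2 kcal/mol. Here the blind forecast of 28.0 kcal/mol for the barrier in free energy (low modes after Grimme, 1 atm) above the separated molecules at M06-2X/def2-TZVP//B3LYP-D3(BJ)/def2-SVP in the gas phase lies 6.2 kcal/mol under the calculated value.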